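`C1CC1[C@H:4]1[CH:5]=[CH:2][CH2:1][N:3]=[N:8]1`

Two bonds have to break, C4-N8 and C1-N3, and four others change their order, C4-C5, C2-C1, N3-N8 and C5-C2, in this reaction: `C1CC1[C@H:4]1[CH:5]=[CH:2][CH2:1][N:3]=[N:8]1>>C1CC1/[CH:4]=[CH:5]\[CH:2]=[CH2:1].[N:8]#[N:3]`. The step drawn here, read from left to right, is a retro-Diels-Alder loss of dinitrogen from a 3,6-dihydropyridazine to a diene.

The reactant is a six-membered ring of four carbons and two nitrogens, and its atoms run C4, C5, C2, C1, N3, N8 and back to C4. As drawn it holds two double bonds, one between C5 and C2, the other between N3 and N8. C4 and C1 are the two saturated ring carbons, and each is bonded to one nitrogen: C4 to N8, C1 to N3. C1 is a methylene carbon with two hydrogens. C4 carries one hydrogen and a cyclopropyl group, and it is the one stereocentre of the reactant. C5 and C2 carry one hydrogen each, and the two nitrogens carry none. The three carbons of the cyclopropyl group stand outside the bonds that change.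

The break of C4-N8 and C1-N3 takes both nitrogens out of the ring as one molecule, `[N:8]#[N:3]`, in which N3-N8 rises to a triple bond. What stays is the open chain `[CH2:1]=[CH:2]/[CH:5]=[CH:4]\C1CC1`: C4-C5 rises to a double bond, C2-C1 rises to a double bond, and C5-C2 drops to a single bond. C4 now bears its hydrogen and its cyclopropyl group, and the stereocentre is gone, while C1 is a terminal methylene. The new double bond at C4 is drawn cis, with the cyclopropyl group and C2 on the same side.

Barriers from the reactant at its lowest located minimum, in electronic energy, in the gas phase, on geometries optimised at B3LYP-D3(BJ)/def2-SVP. 11.4 kcal/mol at B3LYP-D3(BJ)/def2-SVP, 14.8 kcal/mol at ωB97M-V/def2-TZVP: this step's barrier moves by +3.4 kcal/mol between the two. Its class, 326 steps computed alike, has a median of +3.3 kcal/mol for that change, with eight of ten from +2.5 kcal/mol to +4.4 kcal/mol: this step lies inside that span. For a next step of this class computed alike: add the class's median to the barrier at B3LYP-D3(BJ)/def2-SVP and allow for 1.1 kcal/mol: so near the sum came to the barrier at ωB97M-V/def2-TZVP in eight of ten or more of these steps. This step's own sum, 14.7 kcal/mol, misses its barrier at ωB97M-V/def2-TZVP by 0.1 kcal/mol: within the allowance.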